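Let us put the step on the board before anyone says a word about it: `FC(F)[C:3]#[N+:1][S-:7].C[C:9](C)=[CH:2]OC(F)(F)F>>C[C:9]1(C)[C:3](C(F)F)=[N:1][S:7][C@@H:2]1OC(F)(F)F`.

On seeing these structures, the forecaster thought of pi bonding turning into sigma bonding. It reasoned that this change should make the step strongly exothermic, and it concluded that the transition state should be early.

The step drawn here, read from left to right, is a 1,3-dipolar cycloaddition of a nitrile sulfide to an alkene.

Partner A is `FC(F)[C:3]#[N+:1][S-:7]`, which bears N1, C3 and S7, and partner B is `C[C:9](C)=[CH:2]OC(F)(F)F`, which bears C2 and C9.

Let us read the atoms off the drawing. In partner A the chain runs C3, N1, S7, and C3 carries the difluoromethyl group. In partner B a double bond joins C9 and C2. C9 carries two methyl groups, and C2 carries the trifluoromethoxy group through its oxygen. On the right we see a five-membered ring. The bonds C3-C9 and S7-C2 are new. C3-N1 is drawn triple on the left and double on the right, and C9-C2 drops to a single bond.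

What would the forecaster make of the two new contacts? It judged C9 to be the nucleophilic carbon of partner B, and it judged C3 to be electrophilic because the difluoromethyl group withdraws density. The forecaster argued that the two methyl groups on C9 should keep the C3-C9 contact from becoming very short. The forecaster expected the sulfur-carbon contact to stay long because sulfur is large and soft. It thought that the trifluoromethoxy group should make C2 only weakly receptive.

On the barrier, the forecaster reasoned that a nitrile sulfide should have little delocalization energy to sacrifice. It thought that the difluoromethyl group should sharpen the electrophilic character of partner A. Against that, it argued that the trifluoromethoxy group should be a poor donor next to an ordinary alkoxy group, and it assumed that the carbon with two methyl groups should be hindered. The forecaster concluded that the electronic acceleration should be partly cancelled.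

Now we go to the calculation and ask for the saddle point itself. The saddle point carries a single imaginary frequency of 358i cm-1. The path has a single stage.

Start with the carbon-carbon contact at that saddle point. The optimised structure has C3-C9 at 2.24 Å at the transition state. The forecast of 2.20 Å for C3-C9 came out 0.04 Å too short, which counts as a hit. For a yardstick, we write beside it C3-C9 at 1.53 Å at the product end of the path.

At the sulfur end we find S7-C2 at 2.88 Å at the transition state. The forecast of 2.55 Å for S7-C2 came out 0.33 Å too short. Its yardstick is S7-C2 at 1.85 Å at the product end of the path.

What does the motion across the saddle look like? C3-C9 makes up 83% of the stretching of the two forming bonds in the imaginary mode, and S7-C2 makes up 17% of the stretching of the two forming bonds in the imaginary mode.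

How far have the bonds come? To talk about that, we fix the convention: bond orders are Wiberg bond orders in the IAO basis and charges are IAO charges, at B3LYP-D3(BJ)/def2-SVP. For the forming bonds the calculation has a C3-C9 bond order of 0.28 at the transition state and an S7-C2 bond order of 0.22. The bonds that the partners bring along stand with a C3-N1 bond order of 2.13 and a C9-C2 bond order of 1.55. Then we put the progress of each forming bond on the board: C3-C9 has covered 29% of the way to its product bond order, and S7-C2 has covered 22% of the way to its product bond order. On average the two forming bonds stand at 26% of their change in bond order. The blind forecast that the transition state would be early holds: the saddle point is early.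

Now for energies, and first the convention we keep to. Unless something else is named, an energy here is an enthalpy at M06-2X/def2-TZVP on geometries from B3LYP-D3(BJ)/def2-SVP in the gas phase, and a barrier is counted from the separated molecules. Across the whole step we have a reaction energy in enthalpy between the separate, relaxed molecules of the two sides at M06-2X/def2-TZVP//B3LYP-D3(BJ)/def2-SVP in the gas phase that comes to -50.2 kcal/mol.

What price do the partners pay to reach their shapes at the saddle point? The electronic distortion energy of partner B at B3LYP-D3(BJ)/def2-SVP in the gas phase, 8.9 kcal/mol, is smaller than that of partner A, 14.4 kcal/mol. Pulling the other way is an electronic interaction energy of -19.6 kcal/mol between the two distorted partners at the transition state at B3LYP-D3(BJ)/def2-SVP in the gas phase. Next on the board comes a barrier of 3.8 kcal/mol in electronic energy above the separated molecules at B3LYP-D3(BJ)/def2-SVP in the gas phase.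

We close the column with a barrier of 11.9 kcal/mol in enthalpy above the separated molecules at M06-2X/def2-TZVP//B3LYP-D3(BJ)/def2-SVP in the gas phase. The blind forecast of 13.5 kcal/mol for the barrier in enthalpy above the separated molecules at M06-2X/def2-TZVP//B3LYP-D3(BJ)/def2-SVP in the gas phase came out 1.6 kcal/mol too high, which counts as a hit.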